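The one bond to be made in `C/[CH:5]=[CH:1]/[N-:4][N+:8]#[C:7]C(F)(F)F>>C[C@H:5]1[CH:1]=[N:4][N:8]=[C:7]1C(F)(F)F` is C7-C5, and no bond breaks as drawn. C1-C5 drops to a single bond, and C7-N8 drops from a triple to a double bond. N4-C1 gains double-bond character. The formal charges on N4 and N8 vanish. The product as drawn is a five-membered ring that carries a methyl group and a trifluoromethyl group. The step drawn here, read from left to right, is a 1,5-electrocyclisation of an N-vinyl nitrile imine. The drawing names the bonds and leaves the energy open. How high is the saddle point between the open chain and the ring? And if that height can be quoted in several kinds of energy, how far apart do the quoted numbers stand?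

Before any number, the convention has to be fixed. Here the level is ωB97M-V/def2-TZVP//B3LYP-D3(BJ)/def2-SVP in the gas phase, energies are told in electronic energy and a barrier is measured from the reactant at its lowest located minimum, save where something else is named. On this convention the saddle point gives the step a 14.0 kcal/mol barrier above the reactant at its lowest located minimum, in electronic energy at ωB97M-V/def2-TZVP//B3LYP-D3(BJ)/def2-SVP in the gas phase. This bare electronic energy is the starting point for the other kinds.

Zero-point energy is the first term to add. With that term included, the step has a 13.2 kcal/mol barrier above the reactant at its lowest located minimum, in electronic energy with zero-point energy at ωB97M-V/def2-TZVP//B3LYP-D3(BJ)/def2-SVP in the gas phase. At B3LYP-D3(BJ)/def2-SVP in the gas phase, electronic energy with zero-point energy in place of electronic energy moves the barrier, counted from the reactant at its lowest located minimum, by 0.8 kcal/mol: the two values count as about the same.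

Enthalpy is the next kind. The enthalpy of activation is the enthalpy of the transition state minus that of the reactant, which is the electronic energy difference with its zero-point and thermal terms included. The step then shows a 12.6 kcal/mol barrier above the reactant at its lowest located minimum, in enthalpy at ωB97M-V/def2-TZVP//B3LYP-D3(BJ)/def2-SVP in the gas phase. At B3LYP-D3(BJ)/def2-SVP in the gas phase, enthalpy in place of electronic energy lowers the barrier, counted from the reactant at its lowest located minimum, by 1.4 kcal/mol.

Free energy comes next, at first with every mode treated as harmonic. The step then carries a 14.4 kcal/mol barrier above the reactant at its lowest located minimum, in free energy (harmonic, 1 atm) at ωB97M-V/def2-TZVP//B3LYP-D3(BJ)/def2-SVP in the gas phase. At B3LYP-D3(BJ)/def2-SVP in the gas phase, free energy (harmonic, 1 atm) in place of electronic energy moves the barrier, counted from the reactant at its lowest located minimum, by 0.4 kcal/mol: the two values count as about the same. The treatment of the low modes is the next choice. With the changed treatment the step has a 14.0 kcal/mol barrier above the reactant at its lowest located minimum, in free energy (low modes after Grimme, 1 atm) at ωB97M-V/def2-TZVP//B3LYP-D3(BJ)/def2-SVP in the gas phase. The standard state is the last choice to vary, for each treatment of the low modes in turn. The two routes come to a 14.4 kcal/mol barrier above the reactant at its lowest located minimum, in free energy (harmonic, 1 M) at ωB97M-V/def2-TZVP//B3LYP-D3(BJ)/def2-SVP in the gas phase and a 14.0 kcal/mol barrier above the reactant at its lowest located minimum, in free energy (low modes after Grimme, 1 M) at ωB97M-V/def2-TZVP//B3LYP-D3(BJ)/def2-SVP in the gas phase.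

Where does the step lead once the saddle point is passed? The step has a -51.2 kcal/mol reaction energy between the minima at the two ends of the path, in electronic energy at ωB97M-V/def2-TZVP//B3LYP-D3(BJ)/def2-SVP in the gas phase. The calculation gives a -39.0 kcal/mol reaction energy between the minima at the two ends of the path, in electronic energy at B3LYP-D3(BJ)/def2-SVP in the gas phase.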